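At the reactant end of the path stand two separate molecules, with no bond yet between them. The step is drawn as `CC[N-:3]/[N+:4](C)=[N:5]/C.C[CH:2]=[CH2:1]>>CC[N:3]1[N:4](C)[N:5](C)[CH2:1][C@@H:2]1C`. The step drawn here, read from left to right, is a 1,3-dipolar cycloaddition of an azimine to an alkene. In the azimine `CC[N-:3]/[N+:4](C)=[N:5]/C`, three nitrogen atoms form a chain: N3 bears the ethyl group and a formal negative charge, N4 in the middle bears a methyl group and a formal positive charge, and N5 bears a methyl group and is joined to N4 by a double bond. In the alkene `[CH2:1]=[CH:2]C`, C1 is the methylene end and C2 bears the methyl group. Two bonds form, N5-C1 and N3-C2. Each end of the nitrogen chain thus bonds to one carbon of the alkene, and the carbon with the methyl group ends up joined to N3. In the product `CC[N:3]1[C@@H:2](C)[CH2:1][N:5](C)[N:4]1C`, N3, N4, N5, C1 and C2 make up a ring of five atoms; N3 keeps the ethyl group, N4 and N5 keep their methyl groups, and C2 keeps its methyl group. In the same step, N5-N4 drops to a single bond, C1-C2 drops to a single bond, and the formal charges on N3 and N4 are gone. The calculation treats the endo path, with the methyl group on the alkene as the reference group.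

Unless something else is named, an energy here is an electronic energy at B3LYP-D3(BJ)/def2-SVP in the gas phase and a barrier is counted from the complex of the two partners. By bond order is meant the Wiberg bond order in the IAO basis, by charge the IAO charge. The bonds to watch are N5-C1 and N3-C2. The point at 24% of the stretch of the path in which the bonds change has an electronic energy at B3LYP-D3(BJ)/def2-SVP in the gas phase of 14.6 kcal/mol above the complex of the two partners, with 2.39 Å for N5-C1 (bond order 0.14), 2.44 Å for N3-C2 (0.13). Where does the transition state lie? The transition state comes at 50% of the stretch of the path in which the bonds change. For this saddle point the calculation gives a barrier of 20.8 kcal/mol at B3LYP-D3(BJ)/def2-SVP in the gas phase, in electronic energy, above the complex of the two partners. Beside it stands a barrier of 23.4 kcal/mol at ωB97M-V/def2-TZVP//B3LYP-D3(BJ)/def2-SVP in the gas phase, in electronic energy, above the complex of the two partners. How far have the bond changes come at that saddle point? Judged by how far the bond changes have come at the transition state, 41% on average (under 40% early, over 60% late), the transition state is central; the per cent of the stretch says where it lies on the way, which is another measure. Which of the two new bonds has come further at the transition state? At the transition state, N5-C1 and N3-C2 are about equally far along. And do the two bonds change together or one after the other? Along the path N5-C1 and N3-C2 change together. Read bond by bond, N5-C1 is half changed at 56% of the stretch of the path in which the bonds change, and N3-C2 is half changed at 57% of that stretch. The path runs in one stage.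

The bonds to look at next are N5-C1 and N3-C2. The point at 75% of the stretch of the path in which the bonds change has an electronic energy at B3LYP-D3(BJ)/def2-SVP in the gas phase of 10.9 kcal/mol above the complex of the two partners, with 1.83 Å for N5-C1 (bond order 0.76), 1.88 Å for N3-C2 (0.71). At 75% of that stretch the path is not yet at its end: the energy there lies 35.1 kcal/mol above the minimum at the product end of the path. The step has a reaction energy of -24.2 kcal/mol at B3LYP-D3(BJ)/def2-SVP in the gas phase, in electronic energy, between the minima at the two ends of the path.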